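Here is the reaction, with the atoms labelled that matter for what gets made and broken: `C/[N+:5]([CH2-:2])=[CH:6]/[C:7](C)=O.CO[CH:4]=[CH2:9]>>CO[C@@H:4]1[CH2:2][N:5](C)[C@H:6]([C:7](C)=O)[CH2:9]1`. The step drawn here, read from left to right, is a 1,3-dipolar cycloaddition of an azomethine ylide to an alkene. The bonds to make are C6-C9 and C2-C4, and nothing is cut outright: C9-C4 drops to a single bond. The ylide `[CH2-:2]/[N+:5](C)=[CH:6]\[C:7](C)=O` has a three-atom core: C2 is a methylene end with the formal negative charge, N5 carries the formal positive charge and a methyl group, and C6 bears one hydrogen, is double-bonded to N5 and is joined to C7, the carbonyl carbon of an acetyl group. The alkene `[CH2:9]=[CH:4]OC` is methyl vinyl ether: C4 carries the methoxy group and one hydrogen, and C9 is the terminal methylene. The product `CO[C@H:4]1[CH2:9][C@@H:6]([C:7](C)=O)[N:5](C)[CH2:2]1` has a five-membered ring of C2, N5, C6, C9 and C4. N5 is a neutral nitrogen there, with three single bonds, to C2, C6 and its methyl group. C4 and C6 are drawn as stereocentres. The transition state of this step is exo, with methoxy as the reference group, and s-cis at the carbonyl group on C6. The structures are the gas-phase ones throughout, and a solvent model is laid on them in single-point calculations; every barrier here is an electronic energy at B3LYP-D3(BJ)/def2-SVP; every barrier is taken from the separated molecules. From the gas phase to a conductor-like polarizable continuum model of acetonitrile this step's barrier goes from 5.2 kcal/mol to 8.2 kcal/mol: the change of medium shifts the barrier by +3.0 kcal/mol. With 112 steps of this class counted, the median shift of the barrier is +2.4 kcal/mol; eight of ten lie between +1.7 kcal/mol and +3.5 kcal/mol; this step, itself counted, lies within that span. If a further step of this class is in question, to get the barrier in the conductor-like model of acetonitrile, add 2.4 kcal/mol to the one in the gas phase; the margin that goes with the estimate is 1.1 kcal/mol (so far does the span reach from its median); the margin is on the shift alone, not on how true the continuum model is. Carried out on this step, the rule gives 5.2 kcal/mol plus 2.4 kcal/mol, that is 7.6 kcal/mol; computed in the conductor-like model of acetonitrile, the barrier is 8.2 kcal/mol, and that leaves 0.6 kcal/mol, inside the margin; the barrier in the gas phase, left as it is, lies 3.0 kcal/mol from the value computed in the conductor-like model of acetonitrile.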